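`c1ccc([N-:7][N+:1]#[CH:4])cc1.CCO[C:8]#[CH:6]>>CCO[c:8]1[n:7](-c2ccccc2)[n:1][cH:4][cH:6]1`

`c1ccc([N-:7][N+:1]#[CH:4])cc1.C[C:8]#[CH:6]>>C[c:8]1[n:7](-c2ccccc2)[n:1][cH:4][cH:6]1`

The pair shown is made of two reactions of a single class: each time, from left to right as drawn, a 1,3-dipolar cycloaddition of a nitrile imine to an alkyne.

One group separates these two schemes: the ethoxy member carries an ethoxy group on C8 of its alkyne, and the methyl member a methyl group on that same carbon. On the left of each scheme stand two separate molecules: the nitrile imine, with a phenyl ring on N7 and a hydrogen on C4, and a terminal alkyne running from C6, which bears hydrogen, to C8. On the right stands one molecule, a pyrazole. It has two bonds that the left-hand side lacks, C4-C6 and N7-C8, and these new bonds close a ring of five atoms: N7, N1, C4, C6 and C8. Gone from the right-hand side are the triple bond between C4 and N1, the triple bond between C6 and C8, and the plus and minus charges on N1 and N7; those atoms remain bonded neighbours, now inside the ring. In both members the changed group sits directly on an atom whose bonds change. On the left C8 is an alkyne carbon; on the right it is a ring carbon next to N7, which carries the phenyl ring. The ethoxy group is joined through its oxygen, the methyl group through its carbon.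

Both reaction energies are defined alike: the difference between the separate, relaxed molecules of the two sides, with the left-hand side subtracted; reaction energies are ranked with their signs, the more negative being the lower, and not ranked at 1.0 kcal/mol or less apart; the same structures, optimised at B3LYP-D3(BJ)/def2-SVP, are used for both kinds of energy, and the harmonic frequencies come from that level; the four reaction energies are computed at B3LYP-D3(BJ)/def2-SVP for the gas phase; free energy is meant at 298.15 K, with each molecule as an ideal gas at 1 atm; a product that is one molecule has less free motion than the two reactants had, and only the free energy counts that loss of entropy.

The reaction energies in electronic energy are -114.6 kcal/mol (the ethoxy member) and -106.1 kcal/mol (the methyl member), so that the ethoxy member lies 8.5 kcal/mol lower.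

The ethoxy member's reaction energy in free energy amounts to -94.9 kcal/mol, the methyl member's to -87.0 kcal/mol; the ethoxy member's reaction energy is the lower of the two, by 7.9 kcal/mol.

Run the methyl member's reaction forwards and the ethoxy member's backwards, on paper: the energy of that exchange is the methyl member's reaction energy less the ethoxy member's.

As the kind of energy changes, the ethoxy member's reaction energy shifts by +19.7 kcal/mol, the methyl member's by +19.1 kcal/mol: the difference goes from +8.5 kcal/mol to +7.9 kcal/mol, a change of 0.6 kcal/mol.

For 190 counted pairs from 199 reactions of the class, the median sizes are 19.4 kcal/mol for the shift of a reaction energy and 0.5 kcal/mol for the change of a difference; in eight pairs out of ten the change stays at 1.0 kcal/mol or less; a lower member can be named in electronic energy in 136 pairs: in free energy the same member is lower in 130, the other in 1, and the call is too close in 5; this pair is one of the pairs counted for the class.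

In the case of one more pair from this class, take the difference as it stands in electronic energy and use that value in free energy: eight pairs out of ten stay within 1.0 kcal/mol; in 130 of the 136 ranked pairs the lower member stays the same; one reaction energy alone shifts by 19.4 kcal/mol in the median, at least double the 0.5 kcal/mol of a difference; the 1.0 kcal/mol reflects how the differences scatter, not how accurate the harmonic treatment is.

The rule, applied to this pair, misses by 0.6 kcal/mol, within the 1.0 kcal/mol allowed; the ranking is the same both times: the ethoxy member lies lower in electronic energy and in free energy.

How often such an estimate holds was counted on some computed cases of the class; for further cases it may hold less often.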